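Which bonds change in the step `FC(F)[C:3]#[N+:1][S-:2].C[C:4](c1cccnc1)=[CH2:9]>>C[C@:4]1(c2cccnc2)[S:2][N:1]=[C:3](C(F)F)[CH2:9]1`, and how high is its barrier?

In the nitrile sulfide `FC(F)[C:3]#[N+:1][S-:2]` the reacting atoms form a chain of three: C3, N1 and S2. C3 carries the difluoromethyl group and is joined to N1 by a triple bond. N1 bears the formal positive charge. S2 stands at the other end of the chain, bears the formal negative charge and has no further substituent. In the alkene `[CH2:9]=[C:4](C)c1cccnc1` the reacting atoms are the two carbons of the double bond C9-C4. C4 carries a methyl group and a six-membered ring with one nitrogen, and one ring carbon stands between the point of attachment and the ring nitrogen. C9 is a methylene end with two hydrogens and no other group.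

The chain offers two ends, C3 and S2, and the alkene offers two carbons. In the product `C[C@@:4]1(c2cccnc2)[CH2:9][C:3](C(F)F)=[N:1][S:2]1` S2 is bonded to C4, the carbon with the methyl group and the six-membered ring, and C3 is bonded to the methylene end C9. The drawn product has a five-membered ring of sulfur, nitrogen and three carbons. C4 now holds four different groups: sulfur, the ring methylene, the methyl group and the six-membered ring with its nitrogen. The difluoromethyl group stays on C3, and the formal charges are gone from the drawing. Two bonds form in the same step, C3-C9 and S2-C4. C9-C4 drops to a single bond, and C3-N1 passes from a triple bond to the double bond of the ring.

What remains is the height of the saddle point between these structures.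

No structure was relaxed in a solvent: each number there rests on single points at the gas-phase geometries and is set against the gas phase; energies are electronic, at B3LYP-D3(BJ)/def2-SVP, the barrier counted from the complex of the two partners; 0.5 kcal/mol or less counts as about the same.

For the closing of C3-C9 and S2-C4, the calculation gives a barrier of 6.3 kcal/mol in the gas phase.

The conductor-like model raises the barrier by 1.0 kcal/mol in acetonitrile and raises it by 0.5 kcal/mol in toluene: the second counts as about the same as in the gas phase.

SMD raises the barrier by 1.0 kcal/mol in acetonitrile and raises it by 0.5 kcal/mol in toluene: the second counts as about the same as in the gas phase.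

The conductor-like model and SMD lie within 0.5 kcal/mol of each other in the barrier, for each solvent.

Charges are IAO charges.

The labelled atoms are C3, N1 and S2 of the nitrile sulfide and C4 and C9 of the alkene, and at them C3-C9 and S2-C4 form, C3-N1 passes from a triple to a double bond and C9-C4 drops to a single bond.

The labelled atoms bear 0.11 e more charge, whatever its sign, at the transition state than at the reactant end of the path.

In every 100 steps computed alike whose labelled atoms bear over 0.10 e more charge, signs aside, at the transition state, acetonitrile in the conductor-like model lowers the barrier in 71, raises it in 9 and leaves it about the same in 20: this step belongs to the 9 with the higher barrier; in SMD acetonitrile raises this step's barrier.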